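We put the whole step on the board: `[Pd:5]([C@@H:6]([CH2:3]c1cccc(Br)c1N(C1NCCN=1)CC)C(=O)OC)(<-[C:2]1N(c2c(C(C)C)cccc2C(C)C)C=CN1c1c(cccc1C(C)C)C(C)C)[Br:1]>>[PdH:5]<-1(<-[C:2]2N(C=CN2c2c(cccc2C(C)C)C(C)C)c2c(C(C)C)cccc2C(C)C)([Br:1])<-[CH:3](c2cccc(Br)c2N(C2NCCN=2)CC)=[CH:6]1C(=O)OC`. We begin at the far end, at the ring holding two nitrogens, and step to the amine nitrogen that also carries an ethyl group. From there we cross onto the benzene ring, where bromine sits on one flank of that nitrogen and C3 on the other, then pass along C3-C6, with its methyl ester on C6, and arrive at Pd5. In the starting complex Pd5 holds a bis(diisopropylphenyl) imidazolylidene carbene and bromide. Though it is not drawn, at the start H3 and C3 are already held by Pd5, an agostic contact. The step is a beta-hydride elimination at palladium. As drawn, Pd5-H3 forms, and C3-H3 breaks; C3 joins Pd5 as part of the bound alkene. Behind both energies and geometries stands OrbMol v2 (a neural network potential).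

The forecaster, given a note on the starting form, the drawing and the kind of step, and no number, reasoned that the open site on the metal was already filled by the C3-H3 bond, with no rotation or ligand loss left to pay for, and that only a short slide of H3 onto Pd5 remained, which pointed to a small barrier. The strongly donating carbene opposite C6 seemed to weaken Pd5-C6 and help that carbon become an alkene carbon, while the bromide opposite the contact left the site electrophilic enough to hold the emerging hydride firmly. The ester on C6 looked likely to strengthen the alkyl bond and slightly oppose the change, though it promised an electron-poor alkene that accepted back-donation well. The aryl group on C3 offered conjugation with the new double bond, but its ortho amino group and its bromine, which the forecaster mistook for ortho though it is meta, were taken to twist it and press against the carbene flanks, cancelling part of that gain. The carbene's isopropyl groups also crowded the product alkene, and that pushed the saddle point later. The forecaster therefore settled on a small barrier and a late, hydride-like saddle point, with the palladium-hydrogen bond almost finished and the carbon-hydrogen bond well stretched.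

Now we turn to the calculation. OrbMol v2 imitates ωB97M-V/def2-TZVPD, and a small network taught at this level on similar steps corrected its electronic energies. The electronic energies contain no zero-point energy, and a hydrogen moves in this step. The scale is gas-phase electronic energy, from the starting form. We find a barrier of 3.8 kcal/mol. The barrier is that of a single initial conformer. For the barrier the forecast was 6.0 kcal/mol, 2.2 kcal/mol too high. The end minus the start is -0.1 kcal/mol, too little to call one the lower.

Next we follow the atoms along the board. C3-H3 goes from 1.22 Å at the start to 1.67 Å at the saddle point, and for C3-H3 in the transition state the guess came to 1.52 Å, 0.15 Å too short. Pd5-H3 is 1.56 Å at the transition state and 1.53 Å at the end, and the forecast of 1.58 Å for Pd5-H3 in the transition structure ended up 0.02 Å too long. The angle C3-H3-Pd5 is 87° at the saddle point and 67° at the end. Pd5-C3 is 2.28 Å at the start and 2.23 Å at the saddle. Pd5-C6 passes from 2.03 Å through 2.13 Å in the transition structure to 2.24 Å, and at the start C6-C3 is 1.48 Å, at the saddle point 1.40 Å, at the end 1.36 Å. At the start Pd5-Br1 is 2.44 Å, at the saddle point 2.49 Å, at the end 2.55 Å, and at the start Pd5-C2 is 2.06 Å, at the saddle point 2.03 Å, at the end 1.99 Å. The bound alkene ends with its two groups on opposite sides of the double bond. At the start C6 stands across Pd5 from C2, at the end the former H3 from Br1; rearranged forms were left out. Just this step of the cycle was calculated.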